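Two reactions are drawn, `COC(=O)c1cc[c:4]([O:9][C:8](SC)=[S:2])cc1>>COC(=O)c1cc[c:4]([S:2][C:8](SC)=[O:9])cc1` for the methoxycarbonyl member and `CS[C:8](=[S:2])[O:9][c:4]1ccccc1>>CS[C:8]([S:2][c:4]1ccccc1)=[O:9]` for the hydrogen member. Read from left to right, both reactions drawn here are of one class: each is a 1,3 shift of an aryl group from oxygen to sulfur in O-aryl thiono compounds.

What stays the same in both reactions is the reacting core. A benzene ring is joined through its carbon C4 to the oxygen O9, O9 is joined to the carbon C8, and C8 carries the sulfur S2 through a double bond and a methylsulfanyl group through a single bond. In the methoxycarbonyl member and the hydrogen member alike, the new bond C4-S2 forms and C4-O9 breaks. In the same step, O9-C8 rises to a double bond and C8-S2 drops to a single bond. As drawn, C8 keeps its bonds to O9, S2 and the methylsulfanyl group.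

One group is changed from one member to the other, and it stands on the ring carbon para to C4. That carbon neither gains nor loses a bond, and it lies next to no atom that does. In the methoxycarbonyl member, this carbon bears a methyl ester group, attached through its carbonyl carbon. In the hydrogen member, it bears a hydrogen atom. Each product is an isomer of its reactant: the aryl group sits on S2, and C8 is a carbonyl carbon with O9 as its oxygen and the methylsulfanyl group as its second sulfur substituent.

All barriers here come from one level, B3LYP-D3(BJ)/def2-SVP, in the gas phase; no structure is optimised anew for the other kind of energy: geometries and harmonic frequencies are those of B3LYP-D3(BJ)/def2-SVP; two barriers that lie 1.0 kcal/mol or less apart count as too close to call; the two barriers have the same kind of zero: the reactant at its lowest located minimum; for the free energies every molecule counts as an ideal gas at 1 atm and 298.15 K. The methoxycarbonyl member's barrier stands at 38.7 kcal/mol and the hydrogen member's at 40.4 kcal/mol in electronic energy: the two lie 1.7 kcal/mol apart, and the methoxycarbonyl member has the lower barrier. The barriers in free energy are 38.5 kcal/mol for the methoxycarbonyl member and 39.5 kcal/mol for the hydrogen member, a gap of 1.0 kcal/mol: too close to call. From electronic energy to free energy the methoxycarbonyl member's barrier moves by -0.2 kcal/mol and the hydrogen member's by -0.9 kcal/mol: the gap (the hydrogen member's barrier less the methoxycarbonyl member's) goes from +1.7 kcal/mol to +1.0 kcal/mol and so moves by 0.7 kcal/mol. Over 160 counted pairs, made of 145 reactions of this class, the median size of a barrier's move is 1.4 kcal/mol, that of a gap's move 0.3 kcal/mol; 0.5 kcal/mol or less is the move of eight gaps in ten; the order that is called in electronic energy, in 41 pairs, stands in free energy in 29, is turned round in none and is too close to call in 12; this pair is among those counted. When a further pair of the class is taken up, the gap in free energy is estimated as the gap in electronic energy, plus or minus 0.5 kcal/mol in eight cases of ten; against a gap's 0.3 kcal/mol, a barrier's own median move is 1.4 kcal/mol: twice as much or more; none of these numbers says how accurate the harmonic treatment is. This pair's gap moves by 0.7 kcal/mol, beyond the allowance of 0.5 kcal/mol; and the order that is called in electronic energy cannot be called in free energy.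

How often such an estimate holds was counted on some computed cases of the class; for further cases it may hold less often.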